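`Fc1ccc([C:8]#[N+:3][O-:2])cc1.COC[C:5]#[CH:1]`

Start with a ring of five atoms, the ring in which the bonds change: C8, N3 and O2 from one molecule, C5 and C1 from the other. Take a moment to find them in the drawing, with every label in place: `Fc1ccc([C:8]#[N+:3][O-:2])cc1.COC[C:5]#[CH:1]>>COC[c:5]1[c:8](-c2ccc(F)cc2)[n:3][o:2][cH:1]1`.

The step drawn here, read from left to right, is a 1,3-dipolar cycloaddition of a nitrile oxide to an alkyne.

Read the left side with me. In `[O-:2][N+:3]#[C:8]c1ccc(F)cc1` you have a chain of three atoms: C8 is triple-bonded to N3, and N3 is joined to O2. N3 is drawn with a plus sign, O2 with a minus sign. C8 also bears a benzene ring, and the fluorine stands on the ring carbon opposite. In `[CH:1]#[C:5]COC` you have a triple bond between C5 and C1. C1 is the terminal carbon and carries a hydrogen. C5 carries the methoxymethyl group: a methylene, then an oxygen, then a methyl.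

Now the right side. `COC[c:5]1[cH:1][o:2][n:3][c:8]1-c1ccc(F)cc1` contains a five-membered ring, and you can walk round it: C5, C8, N3, O2, C1 and back to C5. So two bonds form, C8-C5 and O2-C1. The benzene ring stands on C8, the methoxymethyl group on C5, and C1 keeps its hydrogen. Neither the fluorine nor the ether oxygen belongs to a bond that forms.

Two conventions come next. Unless something else is named, an energy here is an electronic energy at B3LYP-D3(BJ)/def2-SVP in the gas phase and a barrier is counted from the complex of the two partners. By bond order is meant the Wiberg bond order in the IAO basis, by charge the IAO charge.

Put your finger on C8 and C5, and on O2 and C1. 3% into the stretch of the path in which the bonds change, the electronic energy at B3LYP-D3(BJ)/def2-SVP in the gas phase stands at 14.9 kcal/mol above the complex of the two partners; C8-C5 is 2.54 Å long (bond order 0.07), O2-C1 is 2.45 Å long (0.08).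

Where does the transition state lie? 26% of the stretch of the path in which the bonds change lies before the transition state.

How high is it? The calculation gives a barrier of 19.5 kcal/mol at B3LYP-D3(BJ)/def2-SVP in the gas phase, in electronic energy, above the complex of the two partners. Beside it stands a barrier of 21.3 kcal/mol at ωB97M-V/def2-TZVP//B3LYP-D3(BJ)/def2-SVP in the gas phase, in electronic energy, above the complex of the two partners.

And how far have the bonds come at that saddle point? Judged by how far the bond changes have come at the transition state, 20% on average (under 40% early, over 60% late), the transition state is early; the per cent of the stretch says where it lies on the way, which is another measure.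

As for the profile, the path runs in one stage.

Now look at C8-C5 and O2-C1 once more. 49% into the stretch of the path in which the bonds change, the electronic energy at B3LYP-D3(BJ)/def2-SVP in the gas phase stands at 10.3 kcal/mol above the complex of the two partners; C8-C5 is 1.97 Å long (bond order 0.60), O2-C1 is 2.03 Å long (0.51).

Go on: the path goes on beyond the point at 49% of that stretch: the energy there is still 83.8 kcal/mol above the minimum at the product end of the path. The step as a whole has a -73.5 kcal/mol reaction energy at B3LYP-D3(BJ)/def2-SVP in the gas phase, in electronic energy, between the minima at the two ends of the path.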